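The isopropyl member: `[CH:7]#[N+:9][S-:4].CC(C)[C:8]1=[CH:1]CCC1>>CC(C)[C@@:8]12CCC[C@@H:1]1[S:4][N:9]=[CH:7]2`. The 3-pyridyl member: `[CH:7]#[N+:9][S-:4].c1cncc([C:8]2=[CH:1]CCC2)c1>>c1cncc([C@:8]23CCC[C@H:1]2[S:4][N:9]=[CH:7]3)c1`.

Each of the two reactions drawn here, read from left to right, is a 1,3-dipolar cycloaddition of a nitrile sulfide to an alkene.

The single change between the two drawings is the group on C8: an isopropyl group in the isopropyl member, a 3-pyridyl group in the 3-pyridyl member. The isopropyl group is attached through its central carbon, the 3-pyridyl group through a ring carbon one atom removed from the ring nitrogen. Note the position: the varied group sits directly on C8, a reacting atom. The nitrile sulfide is the same molecule in both: C7 carries one hydrogen and is triple-bonded to N9, with a formal plus charge on N9 and a formal minus charge on the terminal sulfur, S4. Its partner is a cyclopentene ring with the double bond C8-C1; C1 carries a hydrogen. Two bonds form in both reactions, C7-C8 and S4-C1, and no bond breaks as drawn. C7-N9 drops to a double bond and C8-C1 drops to a single bond. Each product is a fused bicycle of two five-membered rings. The new ring runs C7, N9, S4, C1, C8 and shares the C8-C1 edge with the old carbocycle. C8 is now a quaternary carbon.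

The numbers compared are barriers at B3LYP-D3(BJ)/def2-SVP in the gas phase; the zero of both barriers is the separated molecules; two barriers that lie 1.0 kcal/mol or less apart count as too close to call; no structure is optimised anew for the other kind of energy: geometries and harmonic frequencies are those of B3LYP-D3(BJ)/def2-SVP; the zero-point-corrected energy is the electronic energy plus the zero-point energy of the harmonic vibrations. In electronic energy the calculation gives 4.1 kcal/mol for the isopropyl member and 3.0 kcal/mol for the 3-pyridyl member; the 3-pyridyl member's is the lower by 1.1 kcal/mol. The isopropyl member's barrier stands at 5.4 kcal/mol and the 3-pyridyl member's at 4.2 kcal/mol in the zero-point-corrected energy; the gap is 1.2 kcal/mol, and the lower barrier is the 3-pyridyl member's. Between electronic energy and the zero-point-corrected energy the two barriers move by +1.3 kcal/mol (the isopropyl member) and +1.2 kcal/mol (the 3-pyridyl member); the 3-pyridyl member's barrier less the isopropyl member's makes a gap of -1.1 kcal/mol before the change and of -1.2 kcal/mol after, a move of 0.1 kcal/mol. Among 522 counted pairs that 364 reactions of the class form, the median size of a barrier's move is 1.1 kcal/mol, that of a gap's move 0.1 kcal/mol; 0.3 kcal/mol or less holds for eight of ten gaps; among the 284 pairs with a called gap in electronic energy the order is the same in the zero-point-corrected energy for 270, the other way round for none and too close to call for 14; this pair is among those counted. As for a further pair of this class, carry the gap over from electronic energy to the zero-point-corrected energy unchanged and allow 0.3 kcal/mol, which covers eight cases of ten; a barrier by itself moves by 1.1 kcal/mol in the median, at least twice as far as a gap (0.1 kcal/mol); these numbers are on the change of the kind of energy alone, not on how true the harmonic treatment is. This pair's gap moves by 0.1 kcal/mol, within the 0.3 kcal/mol that eight of ten keep; the 3-pyridyl member has the lower barrier in electronic energy and in the zero-point-corrected energy alike: the order holds.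

How often such an estimate holds was counted on some computed cases of the class; for further cases it may hold less often.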